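Which bonds have to be broken and which made in `COB(OC)[C:9]1=[CH:11][C@H:2]2[O:8][C:4](=O)[C@:10]1(F)[CH:7]=[CH:1]2>>O=[C:4]=[O:8].COB(OC)[c:9]1[c:10](F)[cH:7][cH:1][cH:2][cH:11]1`?

C10-C4 and C2-O8 have to be broken, and no new bond joins atoms that stand apart on the left.

The step drawn here, read from left to right, is a retro-Diels-Alder loss of carbon dioxide from the bicyclic adduct of a 2-pyrone and an alkyne.

Take the left side slowly. The reactant is a bicycle with C2 and C10 as its bridgeheads. Three bridges link these two carbons: C11 and C9, joined by a double bond; C1 and C7, also joined by a double bond; and O8 and C4, which form an ester link. C10 carries a fluorine atom and C2 carries a hydrogen atom. C9 carries a dimethoxyboryl group, while C11, C1 and C7 each carry a hydrogen atom. C4 carries a carbonyl oxygen beside O8.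

The right side has two molecules. One is carbon dioxide, built from C4, O8 and that carbonyl oxygen, and in it O8-C4 rises to a double bond. The other is a benzene ring made of C9, C10, C7, C1, C2 and C11, with the fluorine atom on C10 and the dimethoxyboryl group on the neighbouring C9. C10-C7, C10-C9, C1-C2 and C2-C11 are single bonds on the left, and they gain double-bond character in that ring. C7-C1 and C9-C11 are drawn double on the left and are bonds of the benzene ring on the right.

The energies are electronic, in the gas phase; only the level of the energy changes: the geometries are those of B3LYP-D3(BJ)/def2-SVP; reaction energies are differences between the separate, relaxed molecules of the two sides.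

This step's reaction energy is -48.4 kcal/mol at M06-2X/def2-TZVP and -45.8 kcal/mol at ωB97M-V/def2-TZVP: a shift of +2.6 kcal/mol.

In this class, with 367 steps counted, the shift has a median of +2.7 kcal/mol, eight of ten from +2.4 kcal/mol to +3.2 kcal/mol; this step, one of those counted, lies inside that span.

For a further step of this class, the reaction energy at ωB97M-V/def2-TZVP is estimated as the one at M06-2X/def2-TZVP plus 2.7 kcal/mol, give or take 0.5 kcal/mol, that span's farthest reach from its median; that margin is on the change of level alone.

For this step the rule yields -48.4 kcal/mol plus 2.7 kcal/mol, that is -45.7 kcal/mol, where ωB97M-V/def2-TZVP gives -45.8 kcal/mol, 0.1 kcal/mol away, inside the margin.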